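How high is the barrier of this step, and which of its several numbers should I quote?

Start with the groups on the left of `COc1cccc(/[N:3]=[C:1](\C)[O:5][C:6](C)=O)c1>>COc1cccc([N:3]([C:1](C)=[O:5])[C:6](C)=O)c1`. N3 carries an aryl ring with a methoxy group on it and is double-bonded to C1. C1 carries a methyl group and O5, and O5 carries an acetyl group whose carbonyl carbon is C6. On the right, N3 bears the ring, C1 and C6. So N3-C6 forms and O5-C6 breaks, while C1-O5 rises to a double bond and C1-N3 drops to a single bond.

As drawn, from left to right, this step is a Mumm rearrangement.

The forecaster pictured N3 attacking C6 through its lone pair, with N3, C1, O5 and C6 all engaged in one cyclic transition state. It reasoned that the lone pair would have to swing toward C6 while the acetyl carbonyl pyramidalizes. It mistakenly held that the ring on N3 should make that nitrogen somewhat more nucleophilic, though a meta-methoxyphenyl group makes it less so, and on that premise expected the ring to lower the barrier a little. The forecaster expected the step to run downhill, because a carbon-oxygen double bond should be stronger than a carbon-nitrogen one. It also expected the twist forced between the two acyl groups on N3 to give some of that back.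

Now to the numbers. What follows is electronic energy at ωB97M-V/def2-TZVP on geometries from B3LYP-D3(BJ)/def2-SVP in the gas phase wherever nothing else is named, with each barrier counted from the reactant at its lowest located minimum.

Take the bare electronic energy first: the calculation places the saddle point at a barrier of 20.6 kcal/mol in electronic energy above the reactant at its lowest located minimum at ωB97M-V/def2-TZVP//B3LYP-D3(BJ)/def2-SVP in the gas phase. The blind forecast of 26.0 kcal/mol for the barrier in electronic energy above the reactant at its lowest located minimum at ωB97M-V/def2-TZVP//B3LYP-D3(BJ)/def2-SVP in the gas phase was 5.4 kcal/mol too high.

The next rung of the ladder is a barrier of 20.0 kcal/mol in electronic energy with zero-point energy above the reactant at its lowest located minimum at ωB97M-V/def2-TZVP//B3LYP-D3(BJ)/def2-SVP in the gas phase. Going from electronic energy to electronic energy with zero-point energy at B3LYP-D3(BJ)/def2-SVP in the gas phase moves the barrier, counted from the reactant at its lowest located minimum, by 0.6 kcal/mol, which counts as about the same. Enthalpy comes next, at a barrier of 19.6 kcal/mol in enthalpy above the reactant at its lowest located minimum at ωB97M-V/def2-TZVP//B3LYP-D3(BJ)/def2-SVP in the gas phase. Then stands a barrier of 21.7 kcal/mol in free energy (harmonic, 1 atm) above the reactant at its lowest located minimum at ωB97M-V/def2-TZVP//B3LYP-D3(BJ)/def2-SVP in the gas phase. Treating the low modes differently gives a barrier of 20.9 kcal/mol in free energy (low modes after Grimme, 1 atm) above the reactant at its lowest located minimum at ωB97M-V/def2-TZVP//B3LYP-D3(BJ)/def2-SVP in the gas phase.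

The standard state of a free energy is the reference at which every species is counted: a dissolved species at a fixed concentration, a gas at a fixed pressure. On the molar footing the calculation has a barrier of 21.7 kcal/mol in free energy (harmonic, 1 M) above the reactant at its lowest located minimum at ωB97M-V/def2-TZVP//B3LYP-D3(BJ)/def2-SVP in the gas phase. Its companion is a barrier of 20.9 kcal/mol in free energy (low modes after Grimme, 1 M) above the reactant at its lowest located minimum at ωB97M-V/def2-TZVP//B3LYP-D3(BJ)/def2-SVP in the gas phase, and this is the figure to quote for a free energy. Going from electronic energy to free energy (low modes after Grimme, 1 M) at B3LYP-D3(BJ)/def2-SVP in the gas phase moves the barrier, counted from the reactant at its lowest located minimum, by 0.3 kcal/mol, which counts as about the same.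

The starting point of the count is a choice as well. From the end of the path itself, the climb comes out as a barrier of 18.4 kcal/mol in electronic energy above the minimum at the reactant end of the path at ωB97M-V/def2-TZVP//B3LYP-D3(BJ)/def2-SVP in the gas phase.

Where does the step lead? The path ends with a -13.7 kcal/mol reaction energy in electronic energy between the minima at the two ends of the path at ωB97M-V/def2-TZVP//B3LYP-D3(BJ)/def2-SVP in the gas phase. The geometry method gives a -15.3 kcal/mol reaction energy in electronic energy between the minima at the two ends of the path at B3LYP-D3(BJ)/def2-SVP in the gas phase. The two sides have a -11.7 kcal/mol reaction energy in electronic energy between the separate, relaxed molecules of the two sides at ωB97M-V/def2-TZVP//B3LYP-D3(BJ)/def2-SVP in the gas phase. The blind forecast of -11.0 kcal/mol for the reaction energy in electronic energy between the separate, relaxed molecules of the two sides at ωB97M-V/def2-TZVP//B3LYP-D3(BJ)/def2-SVP in the gas phase was 0.7 kcal/mol too high, which counts as a hit.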